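In `[N-:5]=[N+:9]=[O:1].C[C:4]#[C:2]c1ccoc1>>C[c:4]1[n:5][n:9][o:1][c:2]1-c1ccoc1`, the bonds to be made are O1-C2 and N5-C4, and no bond is to be broken outright.

The step drawn here, read from left to right, is a 1,3-dipolar cycloaddition of nitrous oxide to an alkyne.

What does nitrous oxide bring? It is a chain of three atoms with N9 in the middle. N9 bears the positive formal charge, N5 at one end bears the negative formal charge, and O1 stands at the other end.

What does the alkyne bring? Its triple bond joins C2 and C4. C4 bears a methyl group. C2 bears a furan ring, a ring of five atoms with one oxygen, joined through a carbon that has no bond to that oxygen.

Which end of the chain meets which carbon? O1 bonds to C2, the carbon with the furan ring, and N5 bonds to C4, the carbon with the methyl group.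

What becomes of the multiple bonds? O1-N9 and N9-N5 are drawn double in the reactant, and C2-C4 is drawn triple. Each of these pairs stays linked in the product, whose ring runs C4, N5, N9, O1, C2.

As its zero a barrier has the separated molecules; every barrier here is an electronic energy at B3LYP-D3(BJ)/def2-SVP; nothing was optimised in a solvent model: the gas-phase geometries are kept, and the energy in such a model is computed on them as they are.

For this step the calculation gives a barrier of 26.2 kcal/mol in a conductor-like polarizable continuum model of acetonitrile and of 25.5 kcal/mol in the SMD (solvation model based on density) continuum model of acetonitrile: a change of -0.7 kcal/mol.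

Across the 99 steps counted in this class, the shift of the barrier has -1.1 kcal/mol as its median and -1.2 kcal/mol to -0.7 kcal/mol as the span of eight in ten; this step, itself counted, lies at the upper edge of that span.

Should a further step of the class come up, to get the barrier in the SMD model of acetonitrile, take 1.1 kcal/mol off the one in the conductor-like model of acetonitrile, the margin being 0.4 kcal/mol, the farthest that the span runs from its median; such a margin leaves each model's own error aside.

Taking this step as the case, 26.2 kcal/mol less 1.1 kcal/mol is 25.1 kcal/mol, beside 25.5 kcal/mol computed in the SMD model of acetonitrile, a distance of 0.4 kcal/mol, inside the margin; with nothing taken off the gap would be 0.7 kcal/mol.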